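Groups on the reacting atoms, read straight off the drawing `FC(F)(F)[C:6]1=[C:1](C(F)(F)F)[C@@:5]2(C3CC3)O[C@@H:3]1[CH:9]=[CH:7]2>>FC(F)(F)[C:6]#[C:1]C(F)(F)F.C1CC1[c:5]1o[cH:3][cH:9][cH:7]1`: C1 and C6 each carry a trifluoromethyl group, C5 carries a cyclopropyl group, and C3 carries one hydrogen. As drawn, from left to right, this step is a retro-Diels-Alder loss of an alkyne from a 7-oxanorbornadiene to a furan. Now the reactant in detail, for later me. It's a bicycle: a six-membered carbocycle with one oxygen as its bridge. The carbocycle runs C5, C1, C6, C3, C9, C7 and closes back on C5, and the oxygen links C3 to C5. Two double bonds are drawn in it, C6-C1 and C7-C9, and C7 and C9 each have one hydrogen. Neighbours of C5: C1, C7, the oxygen and the cyclopropyl group, with no hydrogen on that carbon. Neighbours of C3: C6, C9, the oxygen and its hydrogen. The product side has two separate molecules. One is `FC(F)(F)[C:6]#[C:1]C(F)(F)F`, a four-carbon alkyne. The other is `C1CC1[c:5]1o[cH:3][cH:9][cH:7]1`, a furan with the cyclopropyl group at C5 and hydrogens at C3, C9 and C7. Two bonds break: C5-C1 and C3-C6. Each joins an oxygen-bearing carbon to a carbon of the alkyne unit. Nothing new links two atoms that were apart in the reactant: every bond on the product side joins a pair already bonded. C6-C1 rises to a triple bond. In the Kekulé drawing of the furan, C5-C7 rises to a double bond, C9-C3 rises to a double bond, and C7-C9 drops to a single bond. By reaction energy is meant the difference between the separate, relaxed molecules of the two sides; the energies are electronic, in the gas phase; one set of geometries, optimised at B3LYP-D3(BJ)/def2-SVP, serves both levels. At M06-2X/def2-TZVP this step's reaction energy is 21.6 kcal/mol; at ωB97M-V/def2-TZVP it is 27.0 kcal/mol: the reaction energy shifts by +5.4 kcal/mol. Over 242 counted steps of this class, the median shift is +4.5 kcal/mol, with eight of ten between +3.7 kcal/mol and +5.5 kcal/mol; this step is among those counted and lies inside that span. As to a further step of the class, the class's rule gives that step's reaction energy at ωB97M-V/def2-TZVP as the one at M06-2X/def2-TZVP plus 4.5 kcal/mol, usually to within 1.0 kcal/mol, as far as that span reaches from the median; the margin tells how well the one level can stand in for the other in this class, not how accurate either is. For this step the rule yields 21.6 kcal/mol plus 4.5 kcal/mol, that is 26.1 kcal/mol, where ωB97M-V/def2-TZVP gives 27.0 kcal/mol, a gap of 0.9 kcal/mol, inside the margin.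

How often such an estimate holds was counted on some computed cases of the class; for further cases it may hold less often.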